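`CC(=O)/[CH:6]=[N+:4](\C)[CH2-:7].C[CH:1]=[CH2:2]`

How high is the barrier of this step, and how does the quoted number depend on the kind of energy and on the starting point of the count?

An acetyl group sits on C6, a methyl group sits on N4 and another on C1, and C7 and C2 are methylene ends. The step as drawn is `CC(=O)/[CH:6]=[N+:4](\C)[CH2-:7].C[CH:1]=[CH2:2]>>CC(=O)[C@H:6]1[N:4](C)[CH2:7][C@H:1](C)[CH2:2]1`. The step drawn here, read from left to right, is a 1,3-dipolar cycloaddition of an azomethine ylide to an alkene. C6-C2 and C7-C1 form in this step, and C2-C1 and C6-N4 each drop to a single bond. The product contains a five-membered ring with one nitrogen atom. The transition state has the exo shape, with the carbonyl of the acetyl group s-cis to the reacting C6-N4 double bond.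

The forecaster reasoned that the alkene is essentially unactivated. It reasoned that the acetyl group would make the ylide somewhat less reactive toward a plain alkene. The forecaster expected a barrier above that of an activated alkene but still accessible. For the driving force, the forecaster reasoned that two pi bonds would become two sigma carbon-carbon bonds and that the ylide's charge separation would vanish. It expected a strongly exothermic step, trimmed a little by the loss of the stabilization that the acetyl group lent the ylide.

A convention comes first: unless something else is named, an energy here is an electronic energy at ωB97M-V/def2-TZVP on geometries from B3LYP-D3(BJ)/def2-SVP in the gas phase, and a barrier is counted from the separated molecules. The calculation finds a barrier in electronic energy above the separated molecules at ωB97M-V/def2-TZVP//B3LYP-D3(BJ)/def2-SVP in the gas phase that comes to 5.0 kcal/mol. The blind forecast of 14.0 kcal/mol for the barrier in electronic energy above the separated molecules at ωB97M-V/def2-TZVP//B3LYP-D3(BJ)/def2-SVP in the gas phase came out 9.0 kcal/mol too high.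

Zero-point energy enters next, with a barrier in electronic energy with zero-point energy above the separated molecules at ωB97M-V/def2-TZVP//B3LYP-D3(BJ)/def2-SVP in the gas phase that comes to 6.6 kcal/mol. Enthalpy brings a barrier in enthalpy above the separated molecules at ωB97M-V/def2-TZVP//B3LYP-D3(BJ)/def2-SVP in the gas phase that comes to 6.0 kcal/mol. The next quantity is the one that enters the rate constant: the difference between the saddle point and the starting point of the count at a given temperature and pressure. For this quantity the computed result is a barrier in free energy (harmonic, 1 atm) above the separated molecules at ωB97M-V/def2-TZVP//B3LYP-D3(BJ)/def2-SVP in the gas phase that comes to 18.3 kcal/mol. The treatment of the low modes leads to a barrier in free energy (low modes after Grimme, 1 atm) above the separated molecules at ωB97M-V/def2-TZVP//B3LYP-D3(BJ)/def2-SVP in the gas phase that comes to 19.0 kcal/mol. A change of standard state leads to a barrier in free energy (harmonic, 1 M) above the separated molecules at ωB97M-V/def2-TZVP//B3LYP-D3(BJ)/def2-SVP in the gas phase that comes to 16.4 kcal/mol. Both changes applied at once yield a barrier in free energy (low modes after Grimme, 1 M) above the separated molecules at ωB97M-V/def2-TZVP//B3LYP-D3(BJ)/def2-SVP in the gas phase that comes to 17.1 kcal/mol.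

A second starting point gives the step a barrier in electronic energy above the complex of the two partners at ωB97M-V/def2-TZVP//B3LYP-D3(BJ)/def2-SVP in the gas phase that comes to 8.5 kcal/mol. Free energy from the complex shows a barrier in free energy (harmonic, 1 atm) above the complex of the two partners at ωB97M-V/def2-TZVP//B3LYP-D3(BJ)/def2-SVP in the gas phase that comes to 11.5 kcal/mol. How far apart do the two zeros lie? Counted from the complex of the two partners the barrier in electronic energy at B3LYP-D3(BJ)/def2-SVP in the gas phase is 4.7 kcal/mol higher than counted from the separated molecules. The depth of the complex is no sharp number here: in a double-zeta basis close partners borrow each other's basis functions, and that lowers both the complex and the transition state by a few kcal/mol against the separated molecules.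

Now for where the step leads. The path has a reaction energy of -50.4 kcal/mol in electronic energy between the minima at the two ends of the path at ωB97M-V/def2-TZVP//B3LYP-D3(BJ)/def2-SVP in the gas phase. The geometry level records a reaction energy of -41.6 kcal/mol in electronic energy between the minima at the two ends of the path at B3LYP-D3(BJ)/def2-SVP in the gas phase. The separated molecules yield a reaction energy of -60.8 kcal/mol in electronic energy between the separate, relaxed molecules of the two sides at ωB97M-V/def2-TZVP//B3LYP-D3(BJ)/def2-SVP in the gas phase. The blind forecast of -47.0 kcal/mol for the reaction energy in electronic energy between the separate, relaxed molecules of the two sides at ωB97M-V/def2-TZVP//B3LYP-D3(BJ)/def2-SVP in the gas phase came out 13.8 kcal/mol too high.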